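`C[C@H:9]1[CH:6]=[C:4](C=O)[CH2:2][C:1]1=[O:8]>>C/[CH:9]=[CH:6]/[C:4](C=O)=[CH2:2].[C-:1]#[O+:8]`

`C[C@@H:9]1[CH:6]=[C:4](c2ccco2)[CH2:2][C:1]1=[O:8]>>C/[CH:9]=[CH:6]/[C:4](c1ccco1)=[CH2:2].[C-:1]#[O+:8]`

As drawn, from left to right, either reaction is a cheletropic loss of carbon monoxide from a cyclic ketone to a diene.

Both the formyl member and the 2-furyl member start from one kind of ring: a five-membered cyclic ketone with one carbon-carbon double bond and a methyl group on a ring carbon. Around the ring, C1 carries O8 as its carbonyl oxygen, C2 is a methylene, C4 and C6 are the two doubly bonded carbons, and C9 bears the methyl group and a hydrogen and is bonded back to C1. In both reactions C9-C1 and C2-C1 break, and no bond forms between atoms that were unbonded. C1 departs with O8 as carbon monoxide, and C1-O8 rises to a triple bond. In the remaining chain, C9-C6 rises to a double bond, C4-C2 rises to a double bond, and C6-C4 drops to a single bond. The one group that is changed stands on C4: a formyl group in the formyl member, a 2-furyl group in the 2-furyl member. C4 is in neither breaking bond; it is directly bonded to C2, an atom that loses a bond, and it lies two bonds from C1. The products are carbon monoxide and an open-chain diene, with C2 as its terminal methylene and the changed group still on C4.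

No lower barrier is named where the two lie within 1.0 kcal/mol; one set of geometries, from the gas phase, serves both media; every barrier below is an electronic energy at B3LYP-D3(BJ)/def2-SVP; the zero of both barriers is the reactant at its lowest located minimum. For the formyl member the barrier in the gas phase is 49.6 kcal/mol, for the 2-furyl member it is 52.3 kcal/mol: the two lie 2.7 kcal/mol apart, and the formyl member has the lower barrier. The barriers in a conductor-like polarizable continuum model of toluene are 50.6 kcal/mol for the formyl member and 53.3 kcal/mol for the 2-furyl member, a gap of 2.7 kcal/mol with the formyl member as the lower. From the gas phase to the conductor-like model of toluene the formyl member's barrier moves by +1.0 kcal/mol and the 2-furyl member's by +1.0 kcal/mol: taken as the 2-furyl member's barrier less the formyl member's, the gap is +2.7 kcal/mol before the change and after, the same to the tenth. Among 320 counted pairs that 264 reactions of the class form, the sizes of the moves have these medians: 1.1 kcal/mol for a barrier, 0.1 kcal/mol for a gap; for eight of ten gaps the move is 0.3 kcal/mol or less; among the 131 pairs with a called gap in the gas phase the order is the same in the conductor-like model of toluene for 122, the other way round for none and too close to call for 9; this pair is one of those counted. With a further pair of the class in view, the estimate of the gap in the conductor-like model of toluene is the gap in the gas phase, to within 0.3 kcal/mol in eight cases of ten; a barrier by itself moves by 1.1 kcal/mol in the median, at least twice as far as a gap (0.1 kcal/mol); none of these numbers says how accurate the continuum model is. This pair's own move of the gap, 0.0 kcal/mol, lies within the 0.3 kcal/mol that covers eight cases of ten; the formyl member has the lower barrier in the gas phase and in the conductor-like model of toluene alike: the order holds.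

How often such an estimate holds was counted on some computed cases of the class; for further cases it may hold less often.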